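Which bonds change in `N/[CH:9]=[N:6]\N[C:8](=O)[O:5]O>>N[CH:9]([N:6]1N[C:8]1=O)[O:5]O`, and what barrier does the calculation give for this step? The class of this step gathers steps that start from one molecule, drawn from a public data set and recomputed alike, in each of which, as here, a carbon-nitrogen bond forms, a carbon-oxygen bond forms, a carbon-oxygen bond breaks and a carbon-nitrogen double bond becomes a single bond. In the steps of one class the same bonds change and the same ones share an atom; the members have at most 9 non-hydrogen atoms.

C8-N6 forms and C9-O5 forms, C8-O5 breaks, and C9-N6 drops to a single bond. The reactant is one open chain with no ring. At one end an amino group stands on C9, which also bears one hydrogen and is double-bonded to N6. N6 is joined to a nitrogen bearing one hydrogen, and that nitrogen is bonded to C8. C8 is a carbonyl carbon, and its third partner is O5, the inner oxygen of a peroxy group that ends in a hydroxyl. At the saddle point the reacting atoms C8, N6, C9 and O5 form a ring of four atoms. New in the product is a three-membered ring of N6, C8 and the nitrogen bearing one hydrogen, with the carbonyl group of C8 as a ring member. N6 now has three single bonds, to C9, C8 and that ring nitrogen. C9 now bears the amino group, its hydrogen, N6 and the hydroperoxy oxygen O5.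

Electronic energies in the gas phase, barriers from the minimum at the reactant end of the path; both levels on geometries from B3LYP-D3(BJ)/def2-SVP. This step's barrier is 71.8 kcal/mol at B3LYP-D3(BJ)/def2-SVP and 69.1 kcal/mol at ωB97M-V/def2-TZVP: it moves by -2.7 kcal/mol. Of its class 74 steps are computed alike: for them that move has a median of +0.9 kcal/mol, and eight of ten lie between -3.3 kcal/mol and +3.1 kcal/mol: this step lies inside that span. The class's median move, +0.9 kcal/mol, is smaller than the allowance, so it is the allowance that counts; for a next step computed alike expect the barrier at ωB97M-V/def2-TZVP within 4.2 kcal/mol of its barrier at B3LYP-D3(BJ)/def2-SVP plus the class's median: the sum lay that near in eight of ten or more of the steps counted. If nothing is added, this step's barrier at B3LYP-D3(BJ)/def2-SVP is 2.7 kcal/mol off the one at ωB97M-V/def2-TZVP; the sum with the median, 72.7 kcal/mol, is 3.6 kcal/mol off, within the allowance; here the barrier at B3LYP-D3(BJ)/def2-SVP taken as it is lies nearer than the sum. This step belongs to the 74 steps counted.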